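Here is the step as drawn: `O=C1CC[N+:5](=[CH2:7])[N-:9]1.CC(=O)N[C:8](C)=[CH2:6]>>CC(=O)N[C@:8]1(C)[N:9]2C(=O)CC[N:5]2[CH2:7][CH2:6]1`. Two bonds have to form: C7-C6 and N9-C8. C7-N5 drops to a single bond, and C6-C8 drops to a single bond. As drawn, from left to right, this step is a 1,3-dipolar cycloaddition of an azomethine imine to an alkene. Partner A is `[CH2:7]=[N+:5]1CCC(=O)[N-:9]1`, which bears N5, C7 and N9, and partner B is `[CH2:6]=[C:8](C)NC(C)=O`, which bears C6 and C8.

Now I look at the groups. Partner A holds a five-membered ring with a carbonyl group in it. N9 carries the formal negative charge and is bonded to the carbonyl carbon. N5 carries the formal positive charge and holds C7, a methylene end. C7, N5 and N9 form a chain, and its two ends are the atoms that take on new bonds. On partner B, C6 is a methylene end. C8 bears a methyl group and an acetylated nitrogen. So the methylene end C6 goes to C7, and the substituted C8 goes to N9. Closing both bonds makes a new five-membered ring, fused to the old one.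

I have four questions. Which partner gives electrons? How far has each new bond come at the saddle point? Where on the path does that point lie? How high is the climb?

I settle the electrons now. The gap from the HOMO of partner B to the LUMO of partner A at B3LYP-D3(BJ)/def2-SVP, 4.4 eV, is smaller than the gap from the HOMO of partner A to the LUMO of partner B at B3LYP-D3(BJ)/def2-SVP, 6.1 eV. Charges are IAO charges and bond orders are Wiberg bond orders in the IAO basis, at B3LYP-D3(BJ)/def2-SVP. In the calculation, partner B has given up 0.13 e of charge at the transition state.

Next, the saddle point itself. The transition state has the endo shape. Endo and exo go by the alkene's methyl group here, and not by its amide group. The optimised structure has C7-C6 at 2.08 Å and N9-C8 at 2.49 Å at the transition state. Which of the two new bonds has come further? The bond order of C7-C6 at the transition state, 0.45, is larger than that of N9-C8, 0.17. C7-C6 stands at 45% of its change in bond order at the transition state, and N9-C8 stands at 18% of its change in bond order. Along the path N9-C8 lags behind C7-C6. Does an intermediate separate the two closures? Along the path the bonds change in one stage. And the position? The saddle point is early.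

Now the energy. The level is ωB97X-D/def2-SVP//B3LYP-D3(BJ)/def2-SVP in the gas phase, the energies are given in electronic energy and a barrier is counted from the complex of the two partners, unless something else is named. For the climb, the calculation gives a barrier that comes to 18.0 kcal/mol above the complex of the two partners, in electronic energy at ωB97X-D/def2-SVP//B3LYP-D3(BJ)/def2-SVP in the gas phase. Where does the step end? The two minima are separated by a reaction energy that comes to -31.5 kcal/mol between the minima at the two ends of the path, in electronic energy at ωB97X-D/def2-SVP//B3LYP-D3(BJ)/def2-SVP in the gas phase. With the geometries unchanged, a better level, ωB97M-V/def2-TZVP, gives this step a reaction energy of -28.3 kcal/mol.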